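`C[C:5]#[N+:8][N-:7]/[C:9](C)=[N:6]/c1ccccc1F`

The bond to be made is C5-N6, and no bond has to be broken outright, as the labelled reaction sets out: `C[C:5]#[N+:8][N-:7]/[C:9](C)=[N:6]/c1ccccc1F>>C[c:5]1[n:8][n:7][c:9](C)[n:6]1-c1ccccc1F`. As drawn, from left to right, this step is a ring closure of an N-imidoyl nitrile imine to a 4H-1,2,4-triazole. The reactant is an open chain. C5 carries a methyl group and is triple-bonded to N8, which bears the formal positive charge; the neighbouring N7 bears the formal negative charge. N7 is singly bonded to C9, which carries another methyl group and a double bond to N6. N6 carries a phenyl ring with a fluorine on the carbon ortho to the point of attachment. C5 and N6 stand at the two ends of this chain and are the reacting atoms. In the product, C5-N6 closes a five-membered ring of C5, N8, N7, C9 and N6, and the formal charges are gone. C5-N8 is a double bond there. N7-C9 rises to a double bond, and C9-N6 drops to a single bond. N6 now bears C5, C9 and the fluorophenyl ring, and C5 bears N8, N6 and its methyl group. One level throughout, B3LYP-D3(BJ)/def2-SVP, gas phase, geometries and harmonic frequencies included; in this class one molecule passes through the saddle point; each barrier is taken from the reactant at its lowest located minimum. A barrier with zero-point energy is the electronic barrier plus the change in the energy that vibrations retain at absolute zero. For this step the calculation gives 4.9 kcal/mol in electronic energy and 4.7 kcal/mol with zero-point energy: its correction is -0.2 kcal/mol. Over 33 counted steps of the class: a median correction of -0.5 kcal/mol, -0.7 kcal/mol to -0.4 kcal/mol for four in five; this step's correction lies over that range. A margin of 0.2 kcal/mol around the electronic barrier less 0.5 kcal/mol took in at least four in five of these steps: keep it for a further step. Tried on this step: 4.9 kcal/mol with 0.5 kcal/mol taken off comes to 4.4 kcal/mol; the calculation gives 4.7 kcal/mol: 0.3 kcal/mol off, outside the margin.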